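The bonds that have to change stand in the drawn step `C/[N+:7]([CH2-:9])=[CH:6]/c1ccc(F)cc1.FC(F)(F)[CH:8]=[CH2:1]>>C[N:7]1[CH2:9][CH2:1][C@@H:8](C(F)(F)F)[C@H:6]1c1ccc(F)cc1`: C6-C8 forms, C9-C1 forms, C6-N7 drops to a single bond and C8-C1 drops to a single bond. As drawn, from left to right, this step is a 1,3-dipolar cycloaddition of an azomethine ylide to an alkene.

On the left side, the ylide is built on a chain of three atoms: C9, N7 and C6. N7 bears a formal positive charge and a methyl group, and it is joined to C9 by a single bond and to C6 by a double bond. C9 is a methylene end with a formal negative charge. C6 carries one hydrogen and a para-fluorophenyl group. The second molecule on that side is an alkene with a double bond between two carbons. C1 is its methylene end, and C8 carries one hydrogen and the trifluoromethyl group.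

The right side is a single molecule with no formal charge on any atom. It holds one saturated five-membered ring with one nitrogen atom. Going round that ring from the nitrogen N7, the atoms are C9, C1, C8 and C6. C9 and C1 are adjacent methylene carbons. C8 bears the trifluoromethyl group and C6 the para-fluorophenyl group, and these two ring carbons are neighbours. Each of C6 and C8 is a stereocentre with one hydrogen, and the drawing fixes the configuration of both.

Reaction energies are differences between the separate, relaxed molecules of the two sides; only the level of the energy changes: the geometries are those of B3LYP-D3(BJ)/def2-SVP; all energies are electronic energies in the gas phase. At M06-2X/def2-TZVP this step's reaction energy is -68.4 kcal/mol; at ωB97M-V/def2-TZVP it is -73.8 kcal/mol: a shift of -5.4 kcal/mol. Within the class, over 449 counted steps, shifts run from -5.3 kcal/mol to -3.6 kcal/mol in eight cases of ten, with a median of -4.5 kcal/mol; among those counted, this step lies under that span. With a further step of this class in hand, take 4.5 kcal/mol off its reaction energy at M06-2X/def2-TZVP to estimate the one at ωB97M-V/def2-TZVP, usually to within 0.9 kcal/mol, as far as that span reaches from the median; the margin is on the shift between the two levels alone, not on how accurate either level is. This step by the rule: -68.4 kcal/mol less 4.5 kcal/mol comes to -72.9 kcal/mol; the value computed at ωB97M-V/def2-TZVP is -73.8 kcal/mol, a gap of 0.9 kcal/mol, inside the margin; a step beyond the span's end nearer the median can still lie inside the margin, which is the span's longer side.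

How often such an estimate holds was counted on some computed cases of the class; for further cases it may hold less often.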